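Bonds to make and break in `CCC[C:9]1=[C:6](C)[CH2:1]O[CH2:5]1>>CCC[c:9]1[c:6](C)[cH:1]o[cH:5]1.[H][H]`: H1-H5 forms, H1-C1 breaks, C5-H5 breaks. Both carbons that lose a hydrogen stand next to the ring oxygen. The ring is made of C1, C6, C9, C5 and that oxygen, with the propyl chain on C9 and the methyl group on C6. In the drawn reactant the double bond is C6-C9; on the product side C6-C9 drops to a single bond, while C1-C6 and C9-C5 each gain double-bond character.

The step drawn here, read from left to right, is a loss of dihydrogen from a five-membered ring (a 1,4-elimination across the ring).

The saddle point and the minima on both sides were optimised at B3LYP-D3(BJ)/def2-SVP, and every other level in these notes is a single point on those geometries. Open questions for later me: how high is the saddle point above the reactant, what is the reaction energy, and how far do these two numbers differ from one level to the next?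

Convention for everything below: the level is B3LYP-D3(BJ)/def2-SVP in the gas phase, the energies are given in electronic energy and a barrier is counted from the reactant at its lowest located minimum, unless something else is named.

Starting with the geometry's own level, the calculation gives a barrier of 52.3 kcal/mol in electronic energy above the reactant at its lowest located minimum at B3LYP-D3(BJ)/def2-SVP in the gas phase. For the step as a whole there is a reaction energy that comes to 14.5 kcal/mol in electronic energy between the separate, relaxed molecules of the two sides at B3LYP-D3(BJ)/def2-SVP in the gas phase.

Now one functional after another, with the basis set kept. The first single point brings a barrier of 53.4 kcal/mol in electronic energy above the reactant at its lowest located minimum at B3LYP/def2-SVP//B3LYP-D3(BJ)/def2-SVP in the gas phase. Beside it stands a reaction energy that comes to 12.8 kcal/mol in electronic energy between the separate, relaxed molecules of the two sides at B3LYP/def2-SVP//B3LYP-D3(BJ)/def2-SVP in the gas phase.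

A different functional on the same basis set comes next, and the computed result is a barrier of 51.5 kcal/mol in electronic energy above the reactant at its lowest located minimum at PBE0-D3(BJ)/def2-SVP//B3LYP-D3(BJ)/def2-SVP in the gas phase. The two sides of the reaction are separated by a reaction energy that comes to 17.9 kcal/mol in electronic energy between the separate, relaxed molecules of the two sides at PBE0-D3(BJ)/def2-SVP//B3LYP-D3(BJ)/def2-SVP in the gas phase. Against the geometry's own level, from B3LYP-D3(BJ)/def2-SVP to PBE0-D3(BJ)/def2-SVP//B3LYP-D3(BJ)/def2-SVP the barrier, counted from the reactant at its lowest located minimum, moves by 0.8 kcal/mol: the two values count as about the same; both barriers are in electronic energy in the gas phase.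

Then the functional stays and the basis set changes, which yields a barrier of 52.4 kcal/mol in electronic energy above the reactant at its lowest located minimum at PBE0-D3(BJ)/def2-TZVP//B3LYP-D3(BJ)/def2-SVP in the gas phase. The reaction side reads as a reaction energy that comes to 17.6 kcal/mol in electronic energy between the separate, relaxed molecules of the two sides at PBE0-D3(BJ)/def2-TZVP//B3LYP-D3(BJ)/def2-SVP in the gas phase. Once again against the geometry's own level, from B3LYP-D3(BJ)/def2-SVP to PBE0-D3(BJ)/def2-TZVP//B3LYP-D3(BJ)/def2-SVP the barrier, counted from the reactant at its lowest located minimum, moves by 0.1 kcal/mol: the two values count as about the same; both barriers are in electronic energy in the gas phase.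

Two further levels remain on my list. The first of them has a barrier of 57.4 kcal/mol in electronic energy above the reactant at its lowest located minimum at M06-2X/6-31G(d)//B3LYP-D3(BJ)/def2-SVP in the gas phase, along with a reaction energy that comes to 17.0 kcal/mol in electronic energy between the separate, relaxed molecules of the two sides at M06-2X/6-31G(d)//B3LYP-D3(BJ)/def2-SVP in the gas phase. In terms of the shift, from B3LYP-D3(BJ)/def2-SVP to M06-2X/6-31G(d)//B3LYP-D3(BJ)/def2-SVP the barrier, counted from the reactant at its lowest located minimum, rises by 5.1 kcal/mol; both barriers are in electronic energy in the gas phase.

The last one has a barrier of 55.2 kcal/mol in electronic energy above the reactant at its lowest located minimum at ωB97M-V/def2-TZVP//B3LYP-D3(BJ)/def2-SVP in the gas phase, along with a reaction energy that comes to 16.0 kcal/mol in electronic energy between the separate, relaxed molecules of the two sides at ωB97M-V/def2-TZVP//B3LYP-D3(BJ)/def2-SVP in the gas phase. Its shift closes the list: from B3LYP-D3(BJ)/def2-SVP to ωB97M-V/def2-TZVP//B3LYP-D3(BJ)/def2-SVP the barrier, counted from the reactant at its lowest located minimum, rises by 2.9 kcal/mol; both barriers are in electronic energy in the gas phase.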